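What could the forecaster see, and what could it not? It had the structures, the bonds that change, the level and the medium; it had no number from the calculation.

The reactant `CNC(=O)[C@H]1C[C@@:8]2(C)[N:5]=[CH:7][C@@H:6]1[N:4]=[N:2]2` is a six-membered ring spanned by a bridge of two doubly bonded nitrogens. The bridge atoms N2 and N4 are anchored on C8 and C6. C8 bears a methyl group and is bonded to N5, which is joined by a double bond to C7. C6 is bonded to C7 and to the carbon that carries the amide group. The step is `CNC(=O)[C@H]1C[C@@:8]2(C)[N:5]=[CH:7][C@@H:6]1[N:4]=[N:2]2>>CNC(=O)[C@H]1C[C:8](C)=[N:5][CH:7]=[CH:6]1.[N:4]#[N:2]`. C8-N2 and N4-C6 break and dinitrogen leaves. C8-N5 and C6-C7 each rise to a double bond, N2-N4 rises to a triple bond, and C7-N5 drops to a single bond. What remains of the ring is `CNC(=O)[C@@H]1C=CN=C(C)C1`.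

What can be reasoned from that drawing alone? The forecaster reasoned that the two anchoring bonds would be unequal. The forecaster argued that positive or radical character at C8 would be stabilised by the methyl group and, mistakenly, by the lone pair of N5, which lies in the plane of the imine and overlaps poorly with the orbital opening at C8. It expected C8-N2 to be the longer of the two at the transition state and N4-C6 to stretch somewhat less. Neither bond should stretch to an extreme. The forecaster reasoned that the loss of dinitrogen would release much energy and would pull the transition state toward the reactant side. It reasoned that breaking two bonds in concert would still demand activation, and it guessed a figure for the barrier. The forecaster judged the stretching it pictured to be moderate, and it concluded that the transition state would be central.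

What has to be known to test this? The plainest quantity comes from the geometry: the length of each anchor at the saddle point. The calculation has C8-N2 measuring 1.52 Å at the reactant end of the path and C8-N2 measuring 1.80 Å at the transition state. The forecast of 2.15 Å for C8-N2 is 0.35 Å longer than the calculated value. On the other side of the bridge stand N4-C6 measuring 1.51 Å at the reactant end of the path and N4-C6 measuring 1.83 Å at the transition state. On this bond, the forecast of 1.95 Å for N4-C6 is 0.12 Å longer than the calculated value and counts as a hit.

A distance leaves one question open: how much of each bond survives at that point? Bond orders are Wiberg bond orders in the IAO basis and charges are IAO charges, at B3LYP-D3(BJ)/def2-SVP. The bond order of C8-N2 at the transition state, 0.58, and that of N4-C6, 0.58, are about the same. And the bonds that only change their order? Around the ring there are a bond order of 1.23 for C8-N5 at the transition state, a bond order of 1.23 for C6-C7 and a bond order of 1.60 for C7-N5. The leaving nitrogens have a bond order of 2.32 for N2-N4.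

Do the two anchors part one after the other? The path runs in one stage, and along the path N4-C6 and C8-N2 change together. N4-C6 and C8-N2 are about equally far along at the transition state. How far has the saddle point come on the way to the products? On average the two breaking bonds stand at 38% of their change in bond order at the transition state. The blind forecast that the transition state would be central does not hold: the transition state is early.

Only now does energy come into the question. What follows is electronic energy with zero-point energy at ωB97X-D/def2-TZVP on geometries from B3LYP-D3(BJ)/def2-SVP in the gas phase wherever nothing else is named, with each barrier counted from the reactant at its lowest located minimum. What does the whole step amount to? It comes out at a -41.5 kcal/mol reaction energy in electronic energy with zero-point energy between the separate, relaxed molecules of the two sides at ωB97X-D/def2-TZVP//B3LYP-D3(BJ)/def2-SVP in the gas phase.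

Does a surrounding medium matter to the climb? Going from the gas phase to a conductor-like polarizable continuum model of acetonitrile at B3LYP-D3(BJ)/def2-SVP, in electronic energy, raises the barrier, counted from the reactant at its lowest located minimum, by 1.6 kcal/mol. Going from the gas phase to the SMD (solvation model based on density) continuum model of acetonitrile at B3LYP-D3(BJ)/def2-SVP, in electronic energy, raises the barrier, counted from the reactant at its lowest located minimum, by 2.1 kcal/mol. Going from the gas phase to a conductor-like polarizable continuum model of toluene at B3LYP-D3(BJ)/def2-SVP, in electronic energy, moves the barrier, counted from the reactant at its lowest located minimum, by 0.9 kcal/mol, which counts as about the same. Going from the gas phase to the SMD (solvation model based on density) continuum model of toluene at B3LYP-D3(BJ)/def2-SVP, in electronic energy, moves the barrier, counted from the reactant at its lowest located minimum, by 1.0 kcal/mol, which counts as about the same.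

And how much hangs on the method chosen for the energy? The barrier in electronic energy with zero-point energy above the reactant at its lowest located minimum in the gas phase, always with the saddle point and the minima on both sides as optimised at B3LYP-D3(BJ)/def2-SVP, comes to 5.1 kcal/mol at B3LYP-D3(BJ)/def2-SVP, 5.1 kcal/mol at B3LYP-D3(BJ)/6-31G(d), 4.1 kcal/mol at B3LYP-D3(BJ)/def2-TZVP, 9.2 kcal/mol at ωB97X-D/6-311+G(d,p) and 9.0 kcal/mol at ωB97X-D/def2-TZVP. The blind forecast of 33.0 kcal/mol for the barrier in electronic energy with zero-point energy above the reactant at its lowest located minimum at ωB97X-D/def2-TZVP//B3LYP-D3(BJ)/def2-SVP in the gas phase lies 24.0 kcal/mol over the calculated value.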